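The bonds to be made in `COC(=O)[C:4](C#N)=[N+:8]=[N-:7].C1CC[C:2](=[S:1])C1>>COC(=O)[C@:4]1(C#N)[N:8]=[N:7][C:2]2(CCCC2)[S:1]1` are C4-S1 and N7-C2. As drawn, from left to right, this step is a 1,3-dipolar cycloaddition of a diazo compound to a thiocarbonyl group. The diazo compound carries its diazo unit on C4, with N8 bonded to C4 and N7 at the terminus; the formal charges are drawn as plus on N8 and minus on N7. Besides N8, C4 bears two groups: a methyl ester attached through its carbonyl carbon and a cyano group attached through its carbon. The thiocarbonyl partner is cyclopentanethione, a ring of five carbons in which C2 holds the exocyclic double bond to S1 and is flanked by two methylene groups. C4-N8 drops to a single bond, and S1-C2 drops to a single bond. The new ring of the product has five members, in the order C4, N8, N7, C2, S1, with a double bond between N7 and N8 and neither nitrogen charged as drawn. C2 is shared between this ring and the carbocycle, a spiro centre. C4 is drawn in the product as a stereocentre in one configuration, its four different neighbours being S1, N8, the ester carbon and the cyano carbon. At the saddle point the ester carbonyl is s-cis: its oxygen lies on the same side of its bond to C4 as the double bond C4-N8.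

Each barrier stands above the separated molecules; every barrier here is an electronic energy at B3LYP-D3(BJ)/def2-SVP; the geometries are those optimised in the gas phase, and a solvent model enters by single-point energies on them. For this step the calculation gives a barrier of 13.6 kcal/mol in a conductor-like polarizable continuum model of acetonitrile and of 13.1 kcal/mol in the SMD (solvation model based on density) continuum model of acetonitrile; the shift with the change of model is -0.5 kcal/mol. Across the 48 steps counted in this class, a median shift of -0.6 kcal/mol is found, and a span of -0.9 kcal/mol to -0.1 kcal/mol for eight of ten; this step is one of the counted; it lies within that span. Turning to a further step of this class, to get the barrier in the SMD model of acetonitrile, take 0.6 kcal/mol off the one in the conductor-like model of acetonitrile, the margin being 0.5 kcal/mol, the span's greatest distance from the median; the margin is on the shift alone, not on how true either model is; more than half of the median shift is margin here (0.5 kcal/mol of 0.6 kcal/mol): the direction carries to a further step, the size much less so. Worked through for this step, 13.6 kcal/mol less 0.6 kcal/mol equals 13.0 kcal/mol; the calculation in the SMD model of acetonitrile gives 13.1 kcal/mol, so that 0.1 kcal/mol lies between the two, inside the margin; with nothing taken off the gap would be 0.5 kcal/mol.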